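Notes to self, starting from the drawing. `CC/[N:2]=[C:9](\C)[O:6][C:1](=O)c1ccccc1Cl>>CC[N:2]([C:9](C)=[O:6])[C:1](=O)c1ccccc1Cl` is the 2-chlorophenyl member, and `CC/[N:2]=[C:9](\C)[O:6][C:1](=O)c1cccnc1` is the reactant of the 3-pyridyl member. In both reactants N2 carries an ethyl group and is double-bonded to C9. C9 carries a methyl group and O6, and O6 is tied to the carbonyl carbon C1. The aryl group on C1 is the one change: 2-chlorophenyl in one member, 3-pyridyl in the other. That group sits directly on a reacting atom, one that gains a bond and loses a bond. N2-C1 forms and O6-C1 breaks, while C9-O6 rises to a double bond and C9-N2 drops to a single bond. In the product N2 carries the ethyl group, C9 and C1.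

The forecaster reasoned that the ring nitrogen of the 3-pyridyl group would draw electron density from C1 by induction. It expected that ring to stay coplanar with the carbonyl, and it thought part of that conjugation would be given up as C1 pyramidalized. For the 2-chlorophenyl group the forecaster expected stronger inductive withdrawal from close range. It also expected the ortho chlorine to twist the ring out of the carbonyl plane. That twist should cost the reactant its conjugation, while the transition state should be little affected. The forecaster judged the penalty from the ortho chlorine to be small. The forecaster concluded that the 2-chlorophenyl member would have the lower barrier and it guessed a size for the gap.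

Here the level is ωB97M-V/def2-TZVP//B3LYP-D3(BJ)/def2-SVP in the gas phase, energies are told in electronic energy and a barrier is measured from the reactant at its lowest located minimum, save where something else is named. The blind forecast that the 2-chlorophenyl member would have the lower barrier holds: the barrier in electronic energy above the reactant at its lowest located minimum at ωB97M-V/def2-TZVP//B3LYP-D3(BJ)/def2-SVP in the gas phase for the 2-chlorophenyl member, 17.9 kcal/mol, is lower than that for the 3-pyridyl member, 21.7 kcal/mol. On the size of the gap, the blind forecast of 1.5 kcal/mol for the gap by which the 2-chlorophenyl member would lie below the other, both barriers taken in electronic energy above the reactant at its lowest located minimum at ωB97M-V/def2-TZVP//B3LYP-D3(BJ)/def2-SVP in the gas phase, came out 2.3 kcal/mol too small. Going from one member to the other, the barrier in electronic energy above the reactant at its lowest located minimum at ωB97M-V/def2-TZVP//B3LYP-D3(BJ)/def2-SVP in the gas phase of the 3-pyridyl member lies 3.8 kcal/mol above that of the 2-chlorophenyl member.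

Now the transition states. The varied group stands on C1. The two bonds to ask about are N2-C1 and O6-C1, and then the charges on the atoms they join. The bond orders are of Wiberg's kind, in the IAO basis and the charges are IAO charges, at B3LYP-D3(BJ)/def2-SVP. The two members are about the same in the share of its change in bond order that N2-C1 has made, the share of its change in bond order that O6-C1 has made, the charge on N2, the charge on O6 and the charge on C1, all at the transition state. The transition state is central in both members.

Next, where the step ends for each member. The reaction energy in electronic energy between the reactant and the product, each at its lowest located minimum at ωB97M-V/def2-TZVP//B3LYP-D3(BJ)/def2-SVP in the gas phase for the 3-pyridyl member, -14.0 kcal/mol, is higher than that for the 2-chlorophenyl member, -17.8 kcal/mol.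

Back to the barriers, now at the level of the geometries: the barrier in electronic energy above the reactant at its lowest located minimum at B3LYP-D3(BJ)/def2-SVP in the gas phase for the 3-pyridyl member, 20.3 kcal/mol, is higher than that for the 2-chlorophenyl member, 16.4 kcal/mol.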